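The azide `COC(=O)[N:2]=[N+:4]=[N-:1]` carries an ester group on N2, the substituted end of its chain of three nitrogens; N4 stands in the middle and N1 at the bare terminus. The alkene `COC[CH:7]=[CH2:8]` has a methoxymethyl group on C7, and C8 is a bare methylene end. Each molecule therefore brings one reacting end with a group on it and one end without.

Which ends meet? Two ends of the azide can bond to two ends of the alkene in two ways, and either way a ring of five atoms closes. On the substituted carbon at substituted nitrogen path, drawn as `COC(=O)[N:2]=[N+:4]=[N-:1].COC[CH:7]=[CH2:8]>>COC[C@@H:7]1[N:2](C(=O)OC)[N:4]=[N:1][CH2:8]1`, N2-C7 and N1-C8 form. On the substituted carbon at terminal nitrogen path, drawn as `COC(=O)[N:2]=[N+:4]=[N-:1].COC[CH:7]=[CH2:8]>>COC[C@@H:7]1[N:1]=[N:4][N:2](C(=O)OC)[CH2:8]1`, N2-C8 and N1-C7 form. In each product C7-C8 drops to a single bond and N2-N4 drops to a single bond, and the ring keeps a double bond between N4 and N1.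

Which way should the azide lie across the double bond? From the structures one would expect the ester group to draw electron density away from the azide. The forecaster reasoned that the empty orbital of the azide would meet the filled orbital of the alkene. It reasoned that the empty orbital would be weighted toward N1 and that the filled orbital would have its larger lobe on C8. The forecaster expected that the large lobes would pair N1 with C8, which would put C7 onto N2. The forecaster expected that the substituted carbon at substituted nitrogen path would have the lower barrier. The forecaster reasoned that the azide would be only moderately polarized and that the methoxymethyl group would be a weak perturbation; it expected that these two points would limit the gap between the paths.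

Energies are given in electronic energy at ωB97M-V/def2-TZVP//B3LYP-D3(BJ)/def2-SVP in the gas phase, unless something else is named, and a barrier is counted from the separated molecules. As to the two barriers, the blind forecast that the substituted carbon at substituted nitrogen path would have the lower barrier holds: the barrier in electronic energy above the separated molecules at ωB97M-V/def2-TZVP//B3LYP-D3(BJ)/def2-SVP in the gas phase on the substituted carbon at substituted nitrogen path, 18.1 kcal/mol, is lower than that on the substituted carbon at terminal nitrogen path, 20.5 kcal/mol. The blind forecast of 2.0 kcal/mol for the gap by which the substituted carbon at substituted nitrogen path would lie below the other, both barriers taken in electronic energy above the separated molecules at ωB97M-V/def2-TZVP//B3LYP-D3(BJ)/def2-SVP in the gas phase, came out 0.4 kcal/mol too small, which counts as a hit.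

Set side by side in the calculation, the barrier in electronic energy above the separated molecules at ωB97M-V/def2-TZVP//B3LYP-D3(BJ)/def2-SVP in the gas phase of the substituted carbon at terminal nitrogen path lies 2.4 kcal/mol above that of the substituted carbon at substituted nitrogen path. The substituted carbon at substituted nitrogen path is favoured over the substituted carbon at terminal nitrogen path, of the paths computed. The products come next: the reaction energy in electronic energy between the separate, relaxed molecules of the two sides at ωB97M-V/def2-TZVP//B3LYP-D3(BJ)/def2-SVP in the gas phase on the substituted carbon at substituted nitrogen path, -34.0 kcal/mol, and that on the substituted carbon at terminal nitrogen path, -33.1 kcal/mol, are about the same.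

What do the saddle points look like? Each holds a ring of five reacting atoms: N1, N4, N2, C7 and C8. By bond order is meant the Wiberg bond order in the IAO basis, by charge the IAO charge, at B3LYP-D3(BJ)/def2-SVP. In the optimised structures, N1-C8 at the transition state of the substituted carbon at substituted nitrogen path, 2.10 Å, is shorter than N2-C7, 2.20 Å. The rival saddle point has its own pair: N2-C8 at the transition state of the substituted carbon at terminal nitrogen path, 2.16 Å, and N1-C7, 2.15 Å, are about the same. As for the position along the path, the transition state is early in both paths.

And the charges? The two paths are about the same in the charge on N2 and the charge on N1, all at the transition state. Turning to the alkene carbons, the calculation shows a charge of -0.07 e on C7 at the transition state of the substituted carbon at substituted nitrogen path and a charge of -0.29 e on C8. The rival saddle point carries a charge of -0.22 e on C8 at the transition state of the substituted carbon at terminal nitrogen path and a charge of -0.16 e on C7.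

For comparison, the barrier in electronic energy above the separated molecules at B3LYP-D3(BJ)/def2-SVP in the gas phase on the substituted carbon at terminal nitrogen path, 13.4 kcal/mol, is higher than that on the substituted carbon at substituted nitrogen path, 10.6 kcal/mol.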